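`N/[CH:2]=[CH:7]\C[CH:6]=[O:1]`

Student: What does a methyl group on C2 do to the barrier of this ring closure, and what does the transition state look like with and without it?

Tutor: Start from the drawings. The hydrogen member is `N/[CH:2]=[CH:7]\C[CH:6]=[O:1]`, the methyl member `C/[C:2](N)=[CH:7]/C[CH:6]=[O:1]`. In both, an amino group sits on C2, C2 is doubly bonded to C7, and one methylene group links C7 to the aldehyde carbon C6, which carries O1. In the product `N[C@@H:2]1[O:1][C@@H:6]2C[C@@H:7]21` C6-C7 forms and C2-O1 forms. C2-C7 drops to a single bond, and C6-O1 drops to a single bond as well. The product holds a three-membered carbon ring joined to a four-membered ring with one oxygen. The group that varies stands on C2 itself, an atom that receives a new bond.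

A forecaster who saw only the structures expected the bond from C7 to C6 to run ahead of the closure of O1 onto C2. It reasoned that C2 would take on positive character along the way. The forecaster argued that a methyl group on C2 should push electron density toward C7 and should steady that positive character. It thought that the price of a quaternary C2 would be felt mainly past the barrier. The forecaster therefore expected the methyl member to have the lower barrier, with a gap that should stay small.

A word on conventions: barriers are counted from the minimum at the reactant end of the path; unless something else is named they are given in electronic energy, in the gas phase, at ωB97M-V/def2-TZVP//B3LYP-D3(BJ)/def2-SVP. On the direction, the blind forecast that the methyl member would have the lower barrier holds: the barrier in electronic energy above the minimum at the reactant end of the path at ωB97M-V/def2-TZVP//B3LYP-D3(BJ)/def2-SVP in the gas phase for the methyl member, 54.7 kcal/mol, is lower than that for the hydrogen member, 60.9 kcal/mol. As to the size of the difference, the blind forecast of 2.5 kcal/mol for the gap by which the methyl member would lie below the other, both barriers taken in electronic energy above the minimum at the reactant end of the path at ωB97M-V/def2-TZVP//B3LYP-D3(BJ)/def2-SVP in the gas phase, came out 3.7 kcal/mol too small. In the calculation, the barrier in electronic energy above the minimum at the reactant end of the path at ωB97M-V/def2-TZVP//B3LYP-D3(BJ)/def2-SVP in the gas phase of the methyl member lies 6.2 kcal/mol below that of the hydrogen member.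

Now the two transition states, in each of which the reacting atoms form a ring of four atoms. For what comes next, the bond orders are of Wiberg's kind, in the IAO basis, at B3LYP-D3(BJ)/def2-SVP. The methyl group stands on C2, and the bond to ask about there is C2-O1. The optimised structures say that the two members are about the same in the C2-O1 distance and the share of its change in bond order that C2-O1 has made, all at the transition state. Within each member, at the transition state of the hydrogen member, C2-O1 is less advanced than C6-C7, and at the transition state of the methyl member, C6-C7 is further along than C2-O1. Turn then to C6-C7. In length, C6-C7 at the transition state of the hydrogen member, 1.67 Å, is longer than that bond at the transition state of the methyl member, 1.58 Å. In bond order, the share of its change in bond order that C6-C7 has made at the transition state of the hydrogen member, 68%, is smaller than that at the transition state of the methyl member, 83%. On the path as a whole, the transition state is central in both members. Where the step ends, the reaction energy in electronic energy between the minima at the two ends of the path at ωB97M-V/def2-TZVP//B3LYP-D3(BJ)/def2-SVP in the gas phase for the hydrogen member, 28.7 kcal/mol, and that for the methyl member, 27.7 kcal/mol, are about the same.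

Which of these quantities goes with the barrier in this pair?

In this pair the lower barrier in electronic energy above the minimum at the reactant end of the path at ωB97M-V/def2-TZVP//B3LYP-D3(BJ)/def2-SVP in the gas phase goes with the larger share of its change in bond order that C6-C7 has made at the transition state.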